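Student: When diazomethane adds to this vinyl sulfide, what happens to the atoms on the way to the ring, and how high is the hill?

Start at the reactant end, with the two molecules still as drawn. One partner is `[CH2:7]=[N+:2]=[N-:1]`, a chain of three atoms: the methylene carbon C7, the central nitrogen N2 with a formal positive charge, and the terminal nitrogen N1 with a formal negative charge. The other partner is `CS[C:9](C)=[CH2:4]`. Its double bond joins the methylene carbon C4 to C9, and C9 carries a methyl group and a methylthio group. The product is `CS[C@@:9]1(C)[N:1]=[N:2][CH2:7][CH2:4]1`, a ring of five atoms in which C9 has become a stereocentre.

Reading the two drawings side by side tells you which bonds are involved. C7-C4 forms, and N1-C9 forms. C7-N2 drops to a single bond, and C4-C9 drops to a single bond. The reacting atoms C7, N2, N1, C9 and C4 make up a ring of five atoms at the transition state.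

That leaves several things open, and the drawings cannot settle them. Is there a stop on the way, or does the ring close in a single pass? Where on the path does the transition state lie? How high is the barrier? How far along the path does each new bond reach its midpoint?

Two conventions come first. Throughout, by bond order is meant the Wiberg bond order in the IAO basis. For the energies, the level is B3LYP-D3(BJ)/def2-SVP in the gas phase and the energies are given in electronic energy, unless something else is named; a barrier is counted from the complex of the two partners.

Now walk the path and watch the two gaps that have to close, the one between the two methylene carbons and the one between the terminal nitrogen and the substituted carbon. According to the calculation, 2% into the stretch of the path in which the bonds change, the electronic energy at B3LYP-D3(BJ)/def2-SVP in the gas phase stands at 9.6 kcal/mol above the complex of the two partners; C7-C4 is 2.62 Å long (bond order 0.07), N1-C9 is 2.69 Å long (0.05).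

On the question of a stop along the way, the path runs in one stage. As for the top of the hill, the transition state lies at 34% of the stretch of the path in which the bonds change, and judged by how far the bond changes have come, the transition state is early. The computed path has a barrier of 18.6 kcal/mol in electronic energy above the complex of the two partners at B3LYP-D3(BJ)/def2-SVP in the gas phase. Single-point energies on the same geometries yield a barrier of 20.8 kcal/mol in electronic energy above the complex of the two partners at ωB97M-V/def2-TZVP//B3LYP-D3(BJ)/def2-SVP in the gas phase.

Beyond the top, follow each new bond to its midpoint. For the carbon-carbon bond, C7-C4 is half changed at 41% of the stretch of the path in which the bonds change. For the nitrogen-carbon bond, N1-C9 is half changed at 53% of that stretch.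

Finally look at the product end, where the same two distances tell you what the ring looks like as it settles. There, 97% into the stretch of the path in which the bonds change, the electronic energy at B3LYP-D3(BJ)/def2-SVP in the gas phase stands at 22.2 kcal/mol below the complex of the two partners; C7-C4 is 1.55 Å long (bond order 0.98), N1-C9 is 1.68 Å long (0.85).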